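In `[CH:9]#[N+:3][S-:5].CC(C)N(C)[C:8]#[N:4]>>CC(C)N(C)[c:8]1[s:5][n:3][cH:9][n:4]1`, the groups at the reacting atoms can be read straight off the drawing. As drawn, from left to right, this step is a 1,3-dipolar cycloaddition of a nitrile sulfide to a nitrile. The nitrile sulfide `[CH:9]#[N+:3][S-:5]` is a chain of three heavy atoms, C9, N3 and S5. C9 carries one hydrogen and no other substituent, N3 bears the formal positive charge, and S5, at the other end of the chain, bears the formal negative charge and has N3 as its sole neighbour. The nitrile `CC(C)N(C)[C:8]#[N:4]` has its carbon, C8, bonded to an amine nitrogen. That nitrogen carries a methyl group and an isopropyl group, and these stay as they are throughout the step. N4, the other atom of the nitrile group, has no substituent. Two bonds form: C9-N4 joins the carbon end of the nitrile sulfide to the nitrile nitrogen, and S5-C8 joins the sulfur end to the nitrile carbon. The pairing as drawn is therefore carbon to nitrogen and sulfur to carbon; C9 and C8 end up in the ring with N4 between them. No bond breaks. C9-N3 and N4-C8 are triple bonds on the left, and each remains a bond between the same two atoms on the right. The drawings fix which atoms become bonded; they are silent on the timing of the two new bonds. The product `CC(C)N(C)[c:8]1[n:4][cH:9][n:3][s:5]1` contains a new five-membered ring: C9 now bears its hydrogen between two ring nitrogens, C8 bears the amine nitrogen between sulfur and nitrogen, and the formal charges of the nitrile sulfide are gone. The geometries come from B3LYP-D3(BJ)/def2-SVP; the barriers, electronic energies in the gas phase, count from the separated molecules. This step's barrier reads 8.2 kcal/mol at B3LYP/def2-SVP and 2.0 kcal/mol at B3LYP-D3(BJ)/def2-SVP, a move by -6.2 kcal/mol. In its class, 30 steps computed alike, the same change comes to -6.5 kcal/mol in the median and to between -7.0 kcal/mol and -5.8 kcal/mol in eight of ten: this step lies inside that span. The barrier at B3LYP/def2-SVP with the class's median added came within 0.7 kcal/mol of the barrier at B3LYP-D3(BJ)/def2-SVP in eight of ten or more of these steps: allow for as much on a next step of the class. On this step itself 8.2 kcal/mol with the median added gives 1.7 kcal/mol, 0.3 kcal/mol from the 2.0 kcal/mol at B3LYP-D3(BJ)/def2-SVP: within that allowance; with nothing added the two barriers lie 6.2 kcal/mol apart; this step is one of the 30 steps counted.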